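The forecaster saw only the drawn structures, the list of bonds that change, and the level and medium of the calculation; no energy, length or bond order was at hand. The reactant `[CH2:9]=[C:2](O)/[C:8](N)=[CH:5]/O` is an open chain of four carbon atoms, C9, C2, C8 and C5, drawn with two double bonds. C9 is a methylene end, C2 carries a hydroxyl group, C8 carries the amino group, and C5 carries a hydroxyl group and one hydrogen. In the product `NC1=C(O)CC1O` the same four carbons make up a ring of four atoms. The labelled reaction is `N/[C:8]([C:2](O)=[CH2:9])=[CH:5]\O>>N[C:8]1=[C:2](O)[CH2:9][CH:5]1O`. C5-C9 forms and closes the ring. C2-C9 drops to a single bond, and C8-C5 drops to a single bond. C2-C8 rises to a double bond.

The forecaster reasoned that the two chain ends would turn in the same sense while they approach each other. It reasoned that the small ring should place the product above the open chain in energy. The transition state was therefore expected to be late, and the forming bond was expected to be already short there. On the energy, the forecaster argued that giving up the conjugation of the chain to build a small ring should be costly. It thought that the amino group on C8 and the hydroxyl group on C2 would push electron density toward the chain ends and ease their overlap. The hydroxyl group on C5 was expected to ease the pyramidalization of that carbon. The forecaster concluded that these groups would trim the barrier of an unsubstituted chain.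

The geometry comes before the energies. The calculation locates a saddle point in which the reacting atoms form a ring of four atoms, with a single imaginary frequency of 451i cm-1. There the calculation gives C5-C9 at 2.16 Å at the transition state, and the closed ring has C5-C9 at 1.57 Å at the product end of the path. For the electronic picture, charges are IAO charges and bond orders are Wiberg bond orders in the IAO basis, at B3LYP-D3(BJ)/def2-SVP. The calculation gives C5-C9 with a bond order of 0.54 at the transition state, and C5-C9 has made 53% of its change in bond order. The three bonds of the old chain appear as C2-C9 with a bond order of 1.28, C2-C8 with a bond order of 1.44 and C8-C5 with a bond order of 1.22. As for the course of the path, along the path the bonds change in one stage. The charges at the two ends are given as -0.40 e on C9 at the reactant end of the path and 0.05 e on C5. At the saddle point the calculation gives -0.35 e on C9 at the transition state and 0.07 e on C5.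

For the energies a convention is needed: energies are given in electronic energy at ωB97M-V/def2-TZVP//B3LYP-D3(BJ)/def2-SVP in the gas phase, unless something else is named, and a barrier is counted from the minimum at the reactant end of the path. The calculation gives a barrier of 34.9 kcal/mol in electronic energy above the minimum at the reactant end of the path at ωB97M-V/def2-TZVP//B3LYP-D3(BJ)/def2-SVP in the gas phase. For the whole step it gives a reaction energy of 7.4 kcal/mol in electronic energy between the minima at the two ends of the path at ωB97M-V/def2-TZVP//B3LYP-D3(BJ)/def2-SVP in the gas phase.

The verdicts follow item by item. On the length of the new bond, the blind forecast of 2.15 Å for C5-C9 at the transition state came out 0.01 Å too short, which counts as a hit. On the place of the saddle point along the path, the blind forecast that the transition state would be late does not hold: this is a central transition state. On the height of the climb, the blind forecast of 40.0 kcal/mol for the barrier in electronic energy above the minimum at the reactant end of the path at ωB97M-V/def2-TZVP//B3LYP-D3(BJ)/def2-SVP in the gas phase came out 5.1 kcal/mol too high.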